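The forecaster saw the structures, the bonds that change, the level and the medium. It saw no energy, no length and no bond order of the calculation. The reaction as drawn is `C=[C:4](C)/[N:8]=[N:9]\[C:3](=O)O>>C=[C:4](C)[C:3](=O)O.[N:9]#[N:8]`.

C3 is bonded to N9, N9 to N8 and N8 to C4, with a double bond drawn cis between the two nitrogens. C3 bears a carbonyl oxygen and a hydroxyl group, and C4 bears a methyl group and a methylene end. C3-C4 forms, C3-N9 and C4-N8 break, and the nitrogen pair leaves as a triple-bonded molecule. At the transition state the reacting atoms form a ring of four atoms.

What should the barrier be? The forecaster reasoned that the carbonyl at C3 should activate that side. It expected the strong driving force to ease the loss of the nitrogen pair as well.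

Which carbon-nitrogen bond should stretch more? The forecaster argued that the fragment at C3 would be stabilised by its carbonyl. The forecaster judged C4-N8 to be the stronger bond, with some conjugation into the carbon-carbon double bond. It expected C3-N9 to be stretched more than C4-N8 at the transition state.

Where on the path should the transition state lie? The forecaster reasoned that both carbon-nitrogen bonds would have to stretch a good deal before C3-C4 gained strength. The forecaster concluded that the transition state should be central.

Now to the calculation. The level is ωB97M-V/def2-TZVP//B3LYP-D3(BJ)/def2-SVP in the gas phase and the energies are given in electronic energy, unless something else is named; a barrier is counted from the minimum at the reactant end of the path. The step as a whole comes with a -67.4 kcal/mol reaction energy in electronic energy between the minima at the two ends of the path at ωB97M-V/def2-TZVP//B3LYP-D3(BJ)/def2-SVP in the gas phase.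

How high is the climb? Keeping the structures of the saddle point and of the minima on both sides as B3LYP-D3(BJ)/def2-SVP gave them, the barrier in electronic energy above the minimum at the reactant end of the path in the gas phase is 68.2 kcal/mol at B3LYP-D3(BJ)/def2-SVP, 69.8 kcal/mol at M06-2X/def2-TZVP and 69.6 kcal/mol at ωB97M-V/def2-TZVP. The blind forecast of 30.0 kcal/mol for the barrier in electronic energy above the minimum at the reactant end of the path at ωB97M-V/def2-TZVP//B3LYP-D3(BJ)/def2-SVP in the gas phase lies 39.6 kcal/mol under the calculated value.

What moves at the saddle point? The optimised structure there has a single imaginary frequency of 1133i cm-1. Of the stretching of the three forming and breaking bonds in the imaginary mode, C3-C4 makes up 43%. Of the stretching of the three forming and breaking bonds in the imaginary mode, C3-N9 makes up 39%. Of the stretching of the three forming and breaking bonds in the imaginary mode, C4-N8 makes up 17%.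

Next come the carbon-nitrogen bonds. On the side of C3 the path opens with C3-N9 measuring 1.44 Å at the reactant end of the path and reaches C3-N9 measuring 1.65 Å at the transition state. The forecast of 2.05 Å for C3-N9 is 0.40 Å longer than the calculated value.

On the side of C4 the path opens with C4-N8 measuring 1.43 Å at the reactant end of the path and reaches C4-N8 measuring 1.88 Å at the transition state. The forecast of 1.85 Å for C4-N8 is 0.03 Å shorter than the calculated value and counts as a hit. Set side by side, C4-N8 at the transition state, 1.88 Å, is longer than C3-N9, 1.65 Å. The forecast that C3-N9 would be stretched more than C4-N8 does not hold.

And the new bond? The calculation places C3-C4 measuring 1.99 Å at the transition state, and the path ends with C3-C4 measuring 1.50 Å at the product end of the path.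

What do the electrons do on the way? The bond orders are of Wiberg's kind, in the IAO basis and the charges are IAO charges, at B3LYP-D3(BJ)/def2-SVP. The path opens with C3 with a charge of 0.57 e at the reactant end of the path and C4 with a charge of 0.08 e. It passes through C3 with a charge of 0.56 e at the transition state and C4 with a charge of -0.05 e.

How far have the bonds come? The computed structure carries a bond order of 0.40 for C3-C4, a bond order of 0.60 for C3-N9 and a bond order of 0.50 for C4-N8. Between the two nitrogens stands a bond order of 2.21 for N9-N8.

C3-C4 has covered 40% of the way to its product bond order. For the bond on the other side of C3, C3-N9 has covered 39% of the way to its product bond order. On the side of C4, C4-N8 has covered 53% of the way to its product bond order.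

Two of these bonds can be read as a pair: at the transition state, C3-C4 and C3-N9 are about equally far along, and along the path C3-C4 and C3-N9 change together. The structure has a synchronicity of 0.90 at the transition state, and the path runs in one stage.

One question remains, the place of the saddle point on the path. The three forming and breaking bonds have made 44% of their change in bond order on average at the transition state. The blind forecast that the transition state would be central holds: the saddle point is central.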